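The step as drawn is `COC(OC)[C:4]1=[C:3](C(F)(F)F)[N:5](C)[C:7](=[O:9])[C:8]1=O>>COC(OC)[C:4](/[C:3](C(F)(F)F)=[N:5]/C)=[C:8]=O.[C-:7]#[O+:9]`. As drawn, from left to right, this step is a loss of carbon monoxide from a pyrrole-2,3-dione to an imidoylketene. The reactant, `COC(OC)[C:4]1=[C:3](C(F)(F)F)[N:5](C)[C:7](=[O:9])[C:8]1=O`, is a five-membered ring of one nitrogen and four carbons. Around the reacting atoms, N5 carries a methyl group, C3 a trifluoromethyl group and C4 a dimethoxymethyl group, which is one carbon bearing two methoxy groups. C7 and C8 are neighbouring carbonyl carbons in the ring: O9 is the oxygen on C7, and the oxygen on C8 has no label. C7 is the ring carbon joined to N5, and the C3-C4 link is the ring's carbon-carbon double bond.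

The product side holds two molecules. One is `C/N=C(/C(=C=O)C(OC)OC)C(F)(F)F`, an open chain with an imine at one end and a ketene at the other. The second is `[C-:7]#[O+:9]`, carbon monoxide, made up of C7 and O9 and drawn with a negative charge on C7 and a positive charge on O9.

Two bonds break, N5-C7 and C7-C8, and these are the two ring bonds that hold C7. No pair of atoms that is unbonded in the reactant ends up bonded. The new double bonds lie on existing links: N5-C3 rises to a double bond, giving the imine, and C8-C4 rises to a double bond, giving the ketene. C4-C3 drops to a single bond. C7-O9 rises to a triple bond.

The class is one in which one molecule becomes two; the two reaction energies told here are taken between the separate, relaxed molecules of the two sides, as the product side's energy less the reactant side's; a single level serves throughout, B3LYP-D3(BJ)/def2-SVP in the gas phase, for geometries and harmonic frequencies too; each species counts as an ideal gas at 1 atm, 298.15 K. The correction of this step is -16.3 kcal/mol: its reaction energy is 35.6 kcal/mol in electronic energy and 19.3 kcal/mol in free energy. -13.3 kcal/mol is the entropy term by itself: splitting one molecule into two trades vibration for translation and rotation; the remaining -3.0 kcal/mol of the correction comes from zero-point energy and thermal enthalpy. For the 8,144 computed steps of whatever class in which one molecule becomes two, the largest with 24 non-hydrogen atoms, around a median of -15.1 kcal/mol, four in five of the corrections lie from -17.1 kcal/mol to -13.3 kcal/mol; a step of an unknown class can go by this: take 15.1 kcal/mol off its electronic reaction energy, give or take 2.0 kcal/mol. The margin is too narrow for some kinds of splitting, though, which take off about 18 kcal/mol. For the 226 steps counted in this class alone the correction has a median of -16.5 kcal/mol and spans -17.0 kcal/mol to -15.8 kcal/mol in four cases of five; this step lies inside that range. With the class known, take 16.5 kcal/mol off a further step's electronic reaction energy to get the one in free energy, with a margin of 0.7 kcal/mol, as far as that range reaches from the median; it is the correction's spread that the margin measures: how accurate the reaction energy is at this level is another matter. Worked on this step, the rule by the count of molecules gives 20.5 kcal/mol; computed: 19.3 kcal/mol; 1.2 kcal/mol apart, inside the count's margin of 2.0 kcal/mol. By the class's median, 35.6 kcal/mol less 16.5 kcal/mol, the estimate for this step is 19.1 kcal/mol: a gap of 0.2 kcal/mol to the computed 19.3 kcal/mol, inside the class's margin of 0.7 kcal/mol; of the two the class's rule lands nearer. B3LYP-D3(BJ)/def2-SVP puts this step's electronic reaction energy too high: on the same geometries ωB97M-V/def2-TZVP gives +25.9 kcal/mol.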